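`[CH2:8]=[N+:1]=[N-:5].CC(=O)O[C:9]1=[CH:2]CCC1`

Two bonds have to be made in this reaction: C8-C9 forms and N5-C2 forms. The reactants are `[CH2:8]=[N+:1]=[N-:5]` and `CC(=O)O[C:9]1=[CH:2]CCC1`, and the product is `CC(=O)O[C@@:9]12CCC[C@@H:2]1[N:5]=[N:1][CH2:8]2`. In the three-atom partner, C8 is a methylene end, N1 is the central atom with the formal positive charge, and N5 is the terminal atom with the formal negative charge. In the other partner, C9 and C2 are the two carbons of the ring double bond; C9 bears the oxygen of the acetate group and C2 bears a hydrogen. As drawn, C9-C2 drops to a single bond and C8-N1 drops to a single bond, while N1 and N5 stay joined by a double bond in the product. The product holds two fused rings that share C9 and C2: the carbocycle that was already there and a new heterocycle made of C8, N1, N5, C2 and C9. At the transition state the reacting atoms form a ring of five atoms.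

Several things remain open once the structures have been read. Does the path contain an intermediate with only one of the new bonds in place? Where along the bond changes does the transition state lie? How high is the barrier? How far has each of the two new bonds come at the top?

Two conventions come before any value. Throughout, by bond order is meant the Wiberg bond order in the IAO basis, by charge the IAO charge. For the energies, barriers are counted from the complex of the two partners; unless something else is named they are given in electronic energy, in the gas phase, at B3LYP-D3(BJ)/def2-SVP.

The path is followed from the reactant end, and the quantities to look at are the two distances between the partners, from C8 to C9 and from N5 to C2. According to the calculation, 3% into the stretch of the path in which the bonds change, the electronic energy at B3LYP-D3(BJ)/def2-SVP in the gas phase stands at 11.4 kcal/mol above the complex of the two partners; C8-C9 is 2.66 Å long (bond order 0.06), N5-C2 is 2.60 Å long (0.05).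

On the matter of an intermediate, the path runs in one stage. The next thing to locate is the top of the profile. In the computed path, the transition state lies at 36% of the stretch of the path in which the bonds change. Judged by how far the bond changes have come, the transition state is early. The optimised saddle point corresponds to a 19.9 kcal/mol barrier in electronic energy above the complex of the two partners at B3LYP-D3(BJ)/def2-SVP in the gas phase. A single-point energy on the same geometry yields a 21.6 kcal/mol barrier in electronic energy above the complex of the two partners at ωB97M-V/def2-TZVP//B3LYP-D3(BJ)/def2-SVP in the gas phase.

How do the two new bonds stand relative to each other at the top? By the computed bond orders, at the transition state, C8-C9 and N5-C2 are about equally far along.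

What is left is the product end of the path, where the same two distances are to be read again beside the energy. There, 97% into the stretch of the path in which the bonds change, the electronic energy at B3LYP-D3(BJ)/def2-SVP in the gas phase stands at 21.7 kcal/mol below the complex of the two partners; C8-C9 is 1.59 Å long (bond order 0.94), N5-C2 is 1.67 Å long (0.89).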